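Question: how high is the barrier of the rearrangement `Clc1ccccc1[C@@H:2]([O:5][CH:8]=[CH2:6])[CH:4]=[CH2:7]>>Clc1ccccc1/[CH:2]=[CH:4]\[CH2:7][CH2:6][CH:8]=[O:5]`, and what does that number depend on?

Begin with the groups at the reacting atoms in `Clc1ccccc1[C@@H:2]([O:5][CH:8]=[CH2:6])[CH:4]=[CH2:7]`. C2 carries the ortho-chlorophenyl ring, the ether oxygen O5 and the vinyl group made of C4 and C7. O5 is bonded on its other side to C8, which is doubly bonded to the methylene end C6. In the product `Clc1ccccc1/[CH:2]=[CH:4]\[CH2:7][CH2:6][CH:8]=[O:5]` the two methylene ends are joined and O5 belongs to an aldehyde. C6-C7 forms and O5-C2 breaks. C8-O5 rises to a double bond, C2-C4 rises to a double bond, C6-C8 drops to a single bond and C4-C7 drops to a single bond. The reacting atoms form a ring of six atoms at the transition state, in a chair shape.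

The forecaster reasoned that the breaking bond is benzylic and therefore weakened. It reasoned that the growing alkene would pick up conjugation with the aryl ring, and that both effects should ease the climb. The forecaster argued that the cis alkene should cost part of this advantage again. For the reaction energy the forecaster expected the trade of an alkene and an ether bond for a carbonyl group to pay well. It thought that the cis geometry and the chlorine would twist the aryl ring, so that the conjugation would count only in part.

Now the convention: barriers are counted from the reactant at its lowest located minimum; unless something else is named they are given in electronic energy, in the gas phase, at ωB97M-V/def2-TZVP//B3LYP-D3(BJ)/def2-SVP. The saddle point then stands as a 36.0 kcal/mol barrier in electronic energy above the reactant at its lowest located minimum at ωB97M-V/def2-TZVP//B3LYP-D3(BJ)/def2-SVP in the gas phase. On this climb, the blind forecast of 27.0 kcal/mol for the barrier in electronic energy above the reactant at its lowest located minimum at ωB97M-V/def2-TZVP//B3LYP-D3(BJ)/def2-SVP in the gas phase came out 9.0 kcal/mol too low. The two sides of the step are separated by a reaction energy of -17.6 kcal/mol in electronic energy between the separate, relaxed molecules of the two sides at ωB97M-V/def2-TZVP//B3LYP-D3(BJ)/def2-SVP in the gas phase. The blind forecast of -19.0 kcal/mol for the reaction energy in electronic energy between the separate, relaxed molecules of the two sides at ωB97M-V/def2-TZVP//B3LYP-D3(BJ)/def2-SVP in the gas phase came out 1.4 kcal/mol too low, which counts as a hit.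

Next the same geometries are taken through other levels: the barrier in electronic energy above the reactant at its lowest located minimum in the gas phase, always with the saddle point and the minima on both sides as optimised at B3LYP-D3(BJ)/def2-SVP, comes to 29.6 kcal/mol at B3LYP-D3(BJ)/def2-SVP, 29.2 kcal/mol at B3LYP/6-31G(d), 35.3 kcal/mol at M06-2X/6-31G(d), 36.9 kcal/mol at ωB97X-D/def2-SVP and 36.0 kcal/mol at ωB97M-V/def2-TZVP. Against the level of the geometry, going from B3LYP-D3(BJ)/def2-SVP to B3LYP/6-31G(d)//B3LYP-D3(BJ)/def2-SVP, in electronic energy in the gas phase, moves the barrier, counted from the reactant at its lowest located minimum, by 0.4 kcal/mol, which counts as about the same. In turn, going from B3LYP-D3(BJ)/def2-SVP to M06-2X/6-31G(d)//B3LYP-D3(BJ)/def2-SVP, in electronic energy in the gas phase, raises the barrier, counted from the reactant at its lowest located minimum, by 5.7 kcal/mol. Further, going from B3LYP-D3(BJ)/def2-SVP to ωB97X-D/def2-SVP//B3LYP-D3(BJ)/def2-SVP, in electronic energy in the gas phase, raises the barrier, counted from the reactant at its lowest located minimum, by 7.3 kcal/mol.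

The medium comes at the end. For acetonitrile, going from the gas phase to a conductor-like polarizable continuum model of acetonitrile at B3LYP-D3(BJ)/def2-SVP, in electronic energy, moves the barrier, counted from the reactant at its lowest located minimum, by 0.8 kcal/mol, which counts as about the same, while going from the gas phase to the SMD (solvation model based on density) continuum model of acetonitrile at B3LYP-D3(BJ)/def2-SVP, in electronic energy, lowers the barrier, counted from the reactant at its lowest located minimum, by 1.3 kcal/mol. For toluene, going from the gas phase to a conductor-like polarizable continuum model of toluene at B3LYP-D3(BJ)/def2-SVP, in electronic energy, moves the barrier, counted from the reactant at its lowest located minimum, by 0.4 kcal/mol, which counts as about the same, and going from the gas phase to the SMD (solvation model based on density) continuum model of toluene at B3LYP-D3(BJ)/def2-SVP, in electronic energy, lowers the barrier, counted from the reactant at its lowest located minimum, by 1.3 kcal/mol.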